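The 3-pyridyl member is drawn as `C[C:6](=[O:10])[C:4](c1cccnc1)=[C:2]=[O:5].[CH:9]#[CH:3]>>C[c:6]1[o:10][cH:9][cH:3][c:2](=[O:5])[c:4]1-c1cccnc1`, and the propyl member as `CCC[C:4](=[C:2]=[O:5])[C:6](C)=[O:10].[CH:9]#[CH:3]>>CCC[c:4]1[c:2](=[O:5])[cH:3][cH:9][o:10][c:6]1C`.

As drawn, from left to right, either reaction is a [4+2] cycloaddition of an alpha-oxoketene with an alkyne to a 4H-pyran-4-one.

The 3-pyridyl member and the propyl member differ in one group, the one on C4: in the 3-pyridyl member it is a pyridine ring joined through the carbon one atom removed from the ring nitrogen, and in the propyl member it is a straight chain of three carbons. The rest of the drawing is common to both. In the alpha-oxoketene, C4 stands between two arms: the ketene unit, with C4 doubly bonded to C2 and C2 doubly bonded to O5, and the acetyl group, with C6 bonded to a methyl group and doubly bonded to O10. The partner is ethyne, with C9 triply bonded to C3. Two bonds form, O10-C9 and C2-C3, and none breaks. O10-C6 drops to a single bond, C4-C2 drops to a single bond, C9-C3 drops to a double bond, and C6-C4 rises to a double bond. The varied group stands on C4, an atom that gains no new neighbour, next to C2, which gains one. Each product is a six-membered ring of O10, C9, C3, C2, C4 and C6, with O5 as the carbonyl oxygen on C2, the methyl group on C6 and the varied group on C4.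

One set of geometries, from the gas phase, serves both media; electronic energy and the level B3LYP-D3(BJ)/def2-SVP apply to every barrier here; two barriers that lie 1.0 kcal/mol or less apart count as too close to call; a barrier means, for both members, the height above the separated molecules.

The 3-pyridyl member comes to a barrier of 17.2 kcal/mol in the gas phase, the propyl member to one of 18.2 kcal/mol; with 1.0 kcal/mol between the two, the barriers are too close to call.

In a conductor-like polarizable continuum model of toluene the barrier is 18.5 kcal/mol for the 3-pyridyl member and 19.7 kcal/mol for the propyl member; between the two lies a gap of 1.2 kcal/mol, the 3-pyridyl member being the lower.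

The change from the gas phase to the conductor-like model of toluene moves the 3-pyridyl member's barrier by +1.3 kcal/mol and the propyl member's by +1.5 kcal/mol: the gap (the propyl member's barrier less the 3-pyridyl member's) goes from +1.0 kcal/mol to +1.2 kcal/mol and so moves by 0.2 kcal/mol.

For the 299 pairs counted in this class, which 216 reactions make up, the same change of medium moves a barrier by 1.4 kcal/mol in the median and a pair's gap by 0.2 kcal/mol, sizes without sign; eight of ten gaps move by 0.4 kcal/mol or less; among the 196 pairs with a called gap in the gas phase the order is the same in the conductor-like model of toluene for 181, the other way round for none and too close to call for 15; this pair is one of those counted.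

Should a further pair of this class come up, take the gap in the gas phase as the estimate of the gap in the conductor-like model of toluene, usually to within 0.4 kcal/mol; the barriers themselves move at least twice as far: 1.4 kcal/mol in the median against 0.2 kcal/mol; the 0.4 kcal/mol comes from the spread of the gaps' moves and says nothing of the error of the continuum model.

The gap of this pair moves by 0.2 kcal/mol, which lies within the 0.4 kcal/mol that covers eight cases of ten; and an order that cannot be called in the gas phase is called in the conductor-like model of toluene: the lower barrier is the 3-pyridyl member's.

How often such an estimate holds was counted on some computed cases of the class; for further cases it may hold less often.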